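On seeing the structures, the forecaster thought of a fragmentation that would build a small ring. The reactant is `NC(N)(CCCO)C(=O)O`, with labels `NC(N)(C[CH2:2][CH2:1][OH:6])[C:5](O)=[O:8]`. The products are `NC1(N)C[CH2:2][C:5]1(O)[OH:8]` and `[CH2:1]=[O:6]`. The drawings, set side by side, show which bonds change. C2-C5 forms and closes a ring of four carbons. O8-H6 forms on what was the carbonyl oxygen of the acid group. C1-C2 breaks, and O6-H6 breaks. C1 and O6 are found in the second product, where C1-O6 rises to a double bond, while C5-O8 drops to a single bond. The reacting atoms make a ring of six at the saddle point.

The forecaster reasoned that the groups around the reacting atoms would give little help. In the forecaster's view the acid carbon was a reluctant partner for a new carbon-carbon bond, and it thought that the hydroxyl group on it and the two amino groups next door would make it more reluctant. It reasoned that the alcohol hydrogen would be given up only at a cost in energy. The forecaster judged that the four-membered ring and the loss of the carbonyl double bond would put the products above the reactant, and it thought that the released small molecule would repay only part of this. From that the forecaster concluded that the transition state should look like the products. It expected the new carbon-carbon contact to be drawn in at that point, and it expected the alcohol oxygen-hydrogen bond to be stretched but not broken. On the same reasoning the climb was expected to be a hard one.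

Now the geometry of the saddle point. The calculation gives 2.19 Å for C2-C5 and 1.10 Å for O8-H6 and 2.30 Å for C1-C2 and 1.33 Å for O6-H6 at the transition state. A word on the bookkeeping for what comes next: charges are IAO charges and bond orders are Wiberg bond orders in the IAO basis, at B3LYP-D3(BJ)/def2-SVP on the data set's geometries. On how far the forming and breaking bonds have changed: on average the four forming and breaking bonds stand at 57% of their change in bond order at the transition state. Taking the ring-closing bond by itself, C2-C5 has made 42% of its change in bond order, and at the transition state, C2-C5 is less advanced than C1-C2. For the other three, at the transition state, O8-H6, C1-C2 and O6-H6 are about equally far along. The calculation also gives a synchronicity of 0.91 at the transition state. At the carbon that is handed from one neighbour to the other it finds -0.42 e on C2 at the transition state, and at its new partner 0.45 e on C5.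

The next question is how high the step stands. For the energies, barriers are counted from the reactant as the data set optimised it on its own; unless something else is named they are given in electronic energy, in the gas phase, at B3LYP-D3/TZVP. The RGD1 data set gives the energies, at B3LYP-D3/TZVP; ours, on the set's geometries, are the bond orders and charges, at B3LYP-D3(BJ)/def2-SVP; the set assigned the saddle point to this reaction with a trained classifier, and it reports no path followed from it at a DFT level. The calculation gives a 77.9 kcal/mol barrier in electronic energy at B3LYP-D3/TZVP in the gas phase (above the reactant as the data set optimised it on its own). For the two sides it gives a reaction energy in electronic energy at B3LYP-D3/TZVP in the gas phase (between the molecules of the two sides, each as the data set optimised it on its own) that comes to 44.8 kcal/mol. For the way back there is a reverse barrier of 33.1 kcal/mol in electronic energy at B3LYP-D3/TZVP in the gas phase (above the separate products, each as the data set optimised it on its own).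

That leaves the items one by one. On the ring-closing bond: the blind forecast of 2.15 Å for C2-C5 at the transition state came out 0.04 Å too short, which counts as a hit. On the alcohol oxygen-hydrogen bond: the forecast of 1.25 Å for O6-H6 came out 0.08 Å too short, which counts as a hit. On the look of the saddle point: the blind forecast that the transition state would be late does not hold: the transition state is central. On the height: the blind forecast of 58.0 kcal/mol for the barrier in electronic energy at B3LYP-D3/TZVP in the gas phase (above the reactant as the data set optimised it on its own) came out 19.9 kcal/mol too low.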